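`CC(C)(C)[C:4]1=[CH:7][CH:3]=[CH:2][C@H:6]1[SiH3:8]>>CC(C)(C)[C:4]1([SiH3:8])[CH:7]=[CH:3][CH:2]=[CH:6]1`

`CO[C:4]1=[CH:7][CH:3]=[CH:2][C@@H:6]1[SiH3:8]>>CO[C:4]1([SiH3:8])[CH:7]=[CH:3][CH:2]=[CH:6]1`

The pair shown is made of two reactions of a single class: from left to right as drawn, a [1,5]-sigmatropic shift of a silyl group around a cyclopentadiene ring each time.

The tert-butyl member and the methoxy member share one skeleton: a five-membered carbon ring that holds a silyl group and one further group. Each left-hand side is a cyclopentadiene whose saturated ring carbon, C6, carries a hydrogen and the silyl group, with its silicon labelled Si8. Each right-hand side is again a cyclopentadiene, now with C4 as the saturated ring carbon, carrying the silyl group beside the further group. The Si8-C4 bond forms and the Si8-C6 bond breaks. C4-C7 drops to a single bond, and C3-C2 drops to a single bond. C6-C2 rises to a double bond, and C7-C3 rises to a double bond. The one group changed is on C4: a tert-butyl group, joined through carbon, in the tert-butyl member, and a methoxy group, joined through oxygen, in the methoxy member. On both sides of each reaction it sits on C4 itself, an atom whose bonds change. On the left-hand side it stands next to C6, the ring atom that holds silicon. On the right-hand side it shares C4 with silicon.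

The reaction energies compared come from the single level B3LYP-D3(BJ)/def2-SVP, for the gas phase; which member has the lower, that is the more negative, reaction energy is said only for differences above 1.0 kcal/mol; a reaction energy is, for both members, the difference between the reactant and the product, each at its lowest located minimum, left-hand side subtracted from right-hand side; the same structures, optimised at B3LYP-D3(BJ)/def2-SVP, are used for both kinds of energy, and the harmonic frequencies come from that level; in the free energies the temperature is 298.15 K and each molecule is an ideal gas at 1 atm. In electronic energy the reaction energy of the tert-butyl member is 3.0 kcal/mol and that of the methoxy member 14.8 kcal/mol, so that the tert-butyl member lies 11.8 kcal/mol lower. In free energy, 2.7 kcal/mol is computed as the reaction energy of the tert-butyl member, 14.6 kcal/mol as that of the methoxy member, so that the tert-butyl member lies 11.9 kcal/mol lower. The difference, the methoxy member's reaction energy less the tert-butyl member's, is what a formal exchange would cost or give: the methoxy member's reaction forwards together with the tert-butyl member's backwards. On going from electronic energy to free energy the reaction energy of the tert-butyl member shifts by -0.3 kcal/mol, the one of the methoxy member by -0.2 kcal/mol; with its sign, the difference is +11.8 kcal/mol before and +11.9 kcal/mol after the change, 0.1 kcal/mol apart. For this class the count runs over 127 pairs, which draw on 106 reactions: this change of the kind of energy shifts a reaction energy by 0.3 kcal/mol and the difference within a pair by 0.4 kcal/mol, median sizes; in eight pairs out of ten the difference changes by at most 0.7 kcal/mol; for the 108 pairs that can be ranked in electronic energy, the ranking in free energy is the same in 98, reversed in none and too close to call in 10; this pair was itself counted. If a further pair from the class is to be judged, the difference in free energy can be put equal to the one in electronic energy, a rule that is off by 0.7 kcal/mol or less eight times out of ten; in 98 of the 108 ranked pairs the lower member stays the same; here the difference is no steadier than a single reaction energy, whose median shift is 0.3 kcal/mol against 0.4 kcal/mol; what is measured is the change of the kind of energy, not the error of the harmonic treatment. For this pair the rule is off by 0.1 kcal/mol, a miss within the 0.7 kcal/mol that covers eight pairs in ten; the tert-butyl member stays the lower member, in electronic energy and in free energy.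

How often such an estimate holds was counted on some computed cases of the class; for further cases it may hold less often.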